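`CC(C)(C)[C:5]1=[CH:6][CH2:1][N:8]=[N:4][CH2:9]1`

Reading the ring off the drawing: the tert-butyl group sits on C5, one end of the C5-C6 double bond. C5 also carries the methylene carbon C9, which is bonded to N4, and C6 carries the methylene carbon C1, which is bonded to N8. N4 and N8 are joined by a double bond and complete the six-membered ring. The nitrogen pair is flanked by two methylene carbons, and the tert-butyl group stands on the ring carbon next to C9. The step as drawn: `CC(C)(C)[C:5]1=[CH:6][CH2:1][N:8]=[N:4][CH2:9]1>>CC(C)(C)[C:5]([CH:6]=[CH2:1])=[CH2:9].[N:8]#[N:4]`. As drawn, from left to right, this step is a retro-Diels-Alder loss of dinitrogen from a 3,6-dihydropyridazine to a diene.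

What has to change can be read from the two sides. C1-N8 breaks, C9-N4 breaks, and N4-N8 rises to a triple bond as dinitrogen leaves. C1-C6 rises to a double bond, C5-C9 rises to a double bond, and C6-C5 drops to a single bond.

Open questions for these notes: how high is the saddle point above the reactant, where do the separate products lie, and how far do those two numbers differ from level to level?

The saddle point and the minima on both sides were optimised at B3LYP-D3(BJ)/def2-SVP in the gas phase; every other level here is a single point on those geometries. The level is B3LYP-D3(BJ)/def2-SVP in the gas phase and the energies are given in electronic energy, unless something else is named; a barrier is counted from the reactant at its lowest located minimum. For this step the calculation finds a barrier in electronic energy above the reactant at its lowest located minimum at B3LYP-D3(BJ)/def2-SVP in the gas phase that comes to 11.2 kcal/mol. Across the whole step comes a reaction energy in electronic energy between the separate, relaxed molecules of the two sides at B3LYP-D3(BJ)/def2-SVP in the gas phase that comes to -27.0 kcal/mol.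

Basis sets now, one at a time, and then the other functionals. Take the single point at B3LYP-D3(BJ)/6-31G(d). It brings a barrier in electronic energy above the reactant at its lowest located minimum at B3LYP-D3(BJ)/6-31G(d)//B3LYP-D3(BJ)/def2-SVP in the gas phase that comes to 10.4 kcal/mol. Across the step, this single point has a reaction energy in electronic energy between the separate, relaxed molecules of the two sides at B3LYP-D3(BJ)/6-31G(d)//B3LYP-D3(BJ)/def2-SVP in the gas phase that comes to -25.7 kcal/mol. Set against B3LYP-D3(BJ)/def2-SVP, B3LYP-D3(BJ)/6-31G(d)//B3LYP-D3(BJ)/def2-SVP moves the barrier, counted from the reactant at its lowest located minimum, by 0.8 kcal/mol, which counts as about the same, both in electronic energy in the gas phase.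

Next basis set: B3LYP-D3(BJ)/def2-TZVP. Here the calculation has a barrier in electronic energy above the reactant at its lowest located minimum at B3LYP-D3(BJ)/def2-TZVP//B3LYP-D3(BJ)/def2-SVP in the gas phase that comes to 9.5 kcal/mol. The step as a whole carries a reaction energy in electronic energy between the separate, relaxed molecules of the two sides at B3LYP-D3(BJ)/def2-TZVP//B3LYP-D3(BJ)/def2-SVP in the gas phase that comes to -33.1 kcal/mol. Set against B3LYP-D3(BJ)/def2-SVP, B3LYP-D3(BJ)/def2-TZVP//B3LYP-D3(BJ)/def2-SVP lowers the barrier, counted from the reactant at its lowest located minimum, by 1.6 kcal/mol, both in electronic energy in the gas phase.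

Two functionals remain. The first keeps the basis set of the optimisation. Its single point yields a barrier in electronic energy above the reactant at its lowest located minimum at PBE0-D3(BJ)/def2-SVP//B3LYP-D3(BJ)/def2-SVP in the gas phase that comes to 15.5 kcal/mol. For the whole step it yields a reaction energy in electronic energy between the separate, relaxed molecules of the two sides at PBE0-D3(BJ)/def2-SVP//B3LYP-D3(BJ)/def2-SVP in the gas phase that comes to -18.9 kcal/mol. Set against B3LYP-D3(BJ)/def2-SVP, PBE0-D3(BJ)/def2-SVP//B3LYP-D3(BJ)/def2-SVP raises the barrier, counted from the reactant at its lowest located minimum, by 4.3 kcal/mol, both in electronic energy in the gas phase.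

The last one pairs a new functional with the basis set of the first single point above. The calculation arrives at a barrier in electronic energy above the reactant at its lowest located minimum at M06-2X/6-31G(d)//B3LYP-D3(BJ)/def2-SVP in the gas phase that comes to 13.9 kcal/mol. Across the step stands a reaction energy in electronic energy between the separate, relaxed molecules of the two sides at M06-2X/6-31G(d)//B3LYP-D3(BJ)/def2-SVP in the gas phase that comes to -27.3 kcal/mol. Set against B3LYP-D3(BJ)/def2-SVP, M06-2X/6-31G(d)//B3LYP-D3(BJ)/def2-SVP raises the barrier, counted from the reactant at its lowest located minimum, by 2.7 kcal/mol, both in electronic energy in the gas phase.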